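The starting molecule is an open chain: a propenyl group whose inner alkene carbon bears a hydroxyl group and an imine nitrogen, and beyond that nitrogen a carbon carrying an amino group and an aminooxy group. The whole step is `C/[CH:5]=[C:9](O)\N=[C:7](\N)[O:8]N>>C[CH:5]([O:8]N)[C:9]1(O)N=[C:7]1N`. In the product a three-membered ring of two carbons and one nitrogen has closed. C7-C9 forms, C5-O8 forms, C7-O8 breaks.

The Wiberg bond orders (IAO basis, at B3LYP-D3(BJ)/def2-SVP) of the bonds that change, each at the reactant end of the path, at the transition state and at the product end: C7-C9 0.01, 0.60, 0.97; C5-O8 0.01, 0.33, 0.94; C7-O8 1.01, 0.34, 0.01; C9-C5 1.71, 1.29, 0.95.

The aminooxy oxygen sits in both C7-O8 and C5-O8, and at the transition state C7-O8, which breaks, has gone through 66% of its change in bond order, the most among the bonds that form or break, and C5-O8, which forms, through 35%, the least.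

A synchronicity of 1 would mean that the bonds that form or break (C7-C9, C5-O8 and C7-O8) have all gone through the same share of their change in bond order at the transition state; it is 0.82, and the bonds that only change their order are not counted in it.

Again reactant end, transition state, product end of the path: the labelled atoms' IAO charges, at B3LYP-D3(BJ)/def2-SVP, in e: C7 0.45, 0.33, 0.22; O8 -0.27, -0.43, -0.31; C5 -0.26, -0.03, 0.08; C9 0.29, 0.28, 0.29.

O8 is the oxygen of the aminooxy group, bonded to an amino nitrogen on its other side in both drawn structures, and at the transition state O8 is more negative than at the reactant end of the path, by 0.16 e, and than at the product end, by 0.12 e.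

C5 is the alkene carbon that carries the methyl group and one hydrogen, the place where the aminooxy group arrives, and on the way to the transition state C5 has become more positive by 0.23 e: the largest such shift among the labelled atoms.

The Wiberg orders of an atom's own changing bonds, summed at the reactant end of the path, then at the transition state, then at the product end: O8 (C5-O8 and C7-O8): 1.02, 0.67, 0.95, with its lowest value at the transition state; C5 (C5-O8 and C9-C5): 1.72, 1.62, 1.89, with its lowest value at the transition state.

Of every 100 labelled atoms, in the steps computed for this set as this one was, that have two or more changing bonds and are more negative at the transition state than at either end of the path, the sum of these bonds' orders is lowest at the transition state, by 0.10 or more against both ends, in 95, neither lowest nor highest by that much in 5, and highest in 0; O8 is one of the 95 with the lowest sum at the transition state.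

The reacting atoms C5, C9, C7 and O8 form a ring of four atoms at the transition state, and passing through it costs a 91.3 kcal/mol barrier in electronic energy above the minimum at the reactant end of the path at ωB97M-V/def2-TZVP//B3LYP-D3(BJ)/def2-SVP in the gas phase.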